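`Clc1ccc([C:6]#[N+:8][S-:3])cc1.CC(=O)[C:9]#[CH:2]`

Read the labels on C6, C9, S3 and C2 in `Clc1ccc([C:6]#[N+:8][S-:3])cc1.CC(=O)[C:9]#[CH:2]>>CC(=O)[c:9]1[c:6](-c2ccc(Cl)cc2)[n:8][s:3][cH:2]1`: which bonds have to be made and broken? As drawn, from left to right, this step is a 1,3-dipolar cycloaddition of a nitrile sulfide to an alkyne. You make two bonds, C6-C9 and S3-C2, and you break none outright. What becomes of the two triple bonds? C6-N8 and C9-C2 each remain between the same two atoms, and each ends as a ring bond of the product, its triple bond gone. What is each molecule? One partner, `[S-:3][N+:8]#[C:6]c1ccc(Cl)cc1`, carries a benzene ring on C6, with a chlorine para to C6. C6 is triply bonded to N8, which bears a formal positive charge, and N8 is bonded to S3, which bears a formal negative charge. So the reacting chain runs C6, N8, S3, and its two ends are C6 and S3. The other partner, `[CH:2]#[C:9]C(C)=O`, is a terminal alkyne. C9 bears an acetyl group, a carbonyl carbon with a methyl group on it, and C2 bears one hydrogen. Which end meets which? As drawn, C6, the carbon with the chlorophenyl group, joins C9, the carbon with the acetyl group, and S3 joins C2, the carbon with the hydrogen. The product `CC(=O)[c:9]1[cH:2][s:3][n:8][c:6]1-c1ccc(Cl)cc1` holds a new five-membered ring, an isothiazole, closed through C6-C9 and S3-C2. C9 now bears the acetyl group and C6 the chlorophenyl group as ring substituents, C2 keeps its hydrogen, and N8 and S3 carry no formal charge.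

The geometries come from B3LYP-D3(BJ)/def2-SVP; the barriers, electronic energies in the gas phase, count from the complex of the two partners. From the separated molecules this step's barrier at B3LYP-D3(BJ)/def2-SVP reads 0.9 kcal/mol; they first bind to a complex 9.6 kcal/mol below them, and from that complex the barriers here are counted. One caution: in a basis of this size each partner borrows the other's basis functions once the two are close, which lowers the complex and the transition state by a few kcal/mol against the separated molecules (basis-set superposition). Between B3LYP-D3(BJ)/def2-SVP and B3LYP-D3(BJ)/def2-TZVP this step's barrier moves by +0.1 kcal/mol: from 10.5 kcal/mol to 10.6 kcal/mol. The class's own record, 363 steps computed alike: a median move of +0.5 kcal/mol, eight of ten from -0.4 kcal/mol to +1.0 kcal/mol: this step lies inside that span. A small median move, +0.5 kcal/mol: what counts on a next step of this class computed alike is the allowance, 0.9 kcal/mol around the barrier at B3LYP-D3(BJ)/def2-SVP with the median added: it held in eight of ten or more of these steps. On this step itself 10.5 kcal/mol with the median added gives 11.0 kcal/mol, 0.4 kcal/mol from the 10.6 kcal/mol at B3LYP-D3(BJ)/def2-TZVP: within that allowance; without the median added the miss is 0.1 kcal/mol; this step is itself among the 363 steps counted.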